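We put the step on the board, `C/[N:4]=[N+:2](\C)[N-:6]C(=O)C(F)(F)F.C[C:3]#[C:1]CC#N>>C[N:4]1[N:2](C)[N:6](C(=O)C(F)(F)F)[C:1](CC#N)=[C:3]1C`, and read the groups off it. In the dipole partner, N4 carries a methyl group and is doubly bonded to N2. N2 carries a methyl group and the formal positive charge. N6 carries the formal negative charge and a trifluoroacetyl group. In the alkyne, C3 carries a methyl group and C1 carries a cyanomethyl group. The new bonds N4-C3 and N6-C1 close a ring of five atoms, N4-N2 drops to a single bond, and C1-C3 drops to a double bond. The step drawn here, read from left to right, is a 1,3-dipolar cycloaddition of an azimine to an alkyne.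

What would one expect from these structures alone? The forecaster reasoned that a substituted central nitrogen would leave the dipole less stabilised and so more reactive. It also expected the trifluoroacetyl group to cost energy when N6 bonds to C1, and it thought the alkyne unactivated. The forecaster judged that these opposing effects would fix the barrier. For the overall change, the forecaster reasoned that turning two pi bonds into two sigma bonds would be strongly downhill. It expected three adjacent nitrogen lone pairs in the product ring to give some of that back, and it thought the lost delocalisation onto the carbonyl would do the same.

We agree on a convention: energies are given in electronic energy at ωB97M-V/def2-TZVP//B3LYP-D3(BJ)/def2-SVP in the gas phase, unless something else is named, and a barrier is counted from the separated molecules. The calculation gives a 10.5 kcal/mol barrier in electronic energy above the separated molecules at ωB97M-V/def2-TZVP//B3LYP-D3(BJ)/def2-SVP in the gas phase. The blind forecast of 18.0 kcal/mol for the barrier in electronic energy above the separated molecules at ωB97M-V/def2-TZVP//B3LYP-D3(BJ)/def2-SVP in the gas phase was 7.5 kcal/mol too high.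

Now we walk through the kinds of energy. Up on the board goes an 11.8 kcal/mol barrier in electronic energy with zero-point energy above the separated molecules at ωB97M-V/def2-TZVP//B3LYP-D3(BJ)/def2-SVP in the gas phase. Next comes an 11.1 kcal/mol barrier in enthalpy above the separated molecules at ωB97M-V/def2-TZVP//B3LYP-D3(BJ)/def2-SVP in the gas phase. Then we write a 26.4 kcal/mol barrier in free energy (harmonic, 1 atm) above the separated molecules at ωB97M-V/def2-TZVP//B3LYP-D3(BJ)/def2-SVP in the gas phase. The treatment of low modes brings a 26.6 kcal/mol barrier in free energy (low modes after Grimme, 1 atm) above the separated molecules at ωB97M-V/def2-TZVP//B3LYP-D3(BJ)/def2-SVP in the gas phase. A standard state is the reference concentration or pressure at which each molecule's free energy is counted, and for dissolved species that reference is a fixed molar concentration, where a gas calculation starts from a fixed pressure. On the molar reference we have a 24.5 kcal/mol barrier in free energy (harmonic, 1 M) above the separated molecules at ωB97M-V/def2-TZVP//B3LYP-D3(BJ)/def2-SVP in the gas phase. Beside it we set a 24.7 kcal/mol barrier in free energy (low modes after Grimme, 1 M) above the separated molecules at ωB97M-V/def2-TZVP//B3LYP-D3(BJ)/def2-SVP in the gas phase.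

We turn next to the level of theory. With the saddle point and the minima on both sides kept as optimised at B3LYP-D3(BJ)/def2-SVP, the barrier in electronic energy above the separated molecules in the gas phase comes to 3.9 kcal/mol at B3LYP-D3(BJ)/def2-SVP, 10.4 kcal/mol at B3LYP-D3(BJ)/def2-TZVP, 10.7 kcal/mol at ωB97X-D/6-311+G(d,p) and 10.5 kcal/mol at ωB97M-V/def2-TZVP. Against the geometry's own level, going from B3LYP-D3(BJ)/def2-SVP to B3LYP-D3(BJ)/def2-TZVP//B3LYP-D3(BJ)/def2-SVP, in electronic energy in the gas phase, raises the barrier, counted from the separated molecules, by 6.5 kcal/mol. Likewise, going from B3LYP-D3(BJ)/def2-SVP to ωB97X-D/6-311+G(d,p)//B3LYP-D3(BJ)/def2-SVP, in electronic energy in the gas phase, raises the barrier, counted from the separated molecules, by 6.8 kcal/mol.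

The continuum media come last on the board. Going from the gas phase to a conductor-like polarizable continuum model of acetonitrile at B3LYP-D3(BJ)/def2-SVP, in electronic energy, raises the barrier, counted from the separated molecules, by 6.9 kcal/mol. Beside that, going from the gas phase to the SMD (solvation model based on density) continuum model of acetonitrile at B3LYP-D3(BJ)/def2-SVP, in electronic energy, raises the barrier, counted from the separated molecules, by 6.5 kcal/mol. Going from the gas phase to a conductor-like polarizable continuum model of toluene at B3LYP-D3(BJ)/def2-SVP, in electronic energy, raises the barrier, counted from the separated molecules, by 3.8 kcal/mol. And going from the gas phase to the SMD (solvation model based on density) continuum model of toluene at B3LYP-D3(BJ)/def2-SVP, in electronic energy, raises the barrier, counted from the separated molecules, by 2.6 kcal/mol.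

Where does the step lead? The path ends with a -47.5 kcal/mol reaction energy in electronic energy between the minima at the two ends of the path at ωB97M-V/def2-TZVP//B3LYP-D3(BJ)/def2-SVP in the gas phase. We also note a -46.7 kcal/mol reaction energy in electronic energy between the minima at the two ends of the path at B3LYP-D3(BJ)/def2-SVP in the gas phase. The calculation adds a -63.9 kcal/mol reaction energy in electronic energy between the separate, relaxed molecules of the two sides at ωB97M-V/def2-TZVP//B3LYP-D3(BJ)/def2-SVP in the gas phase. On the reaction energy, the blind forecast of -35.0 kcal/mol for the reaction energy in electronic energy between the separate, relaxed molecules of the two sides at ωB97M-V/def2-TZVP//B3LYP-D3(BJ)/def2-SVP in the gas phase was 28.9 kcal/mol too high.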